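`[H]/[N:6]=[CH:7]/[CH:8](NC)[OH:9]`

Let us start with the bonds. C8-H8 breaks and O9-H9 breaks. C7-H8 forms and N6-H9 forms. So two hydrogens leave one end of the molecule and arrive at the other. We write the reactant as `[H]/[N:6]=[CH:7]/[CH:8](NC)[OH:9]` and the product as `CN[C:8](=[O:9])[CH2:7][NH2:6]`.

Now we read the drawing atom by atom. C8 carries the hydroxyl group, the methylamino group and H8, and it is joined to C7. C7 is the imine carbon, doubly bonded to N6. In the product C8-O9 rises to a double bond, and C7-N6 drops to a single bond. What was a carbinol carbon next to an imine is now an amide carbonyl next to a methylene group that bears an amino group.

We trace the atoms involved: H8, C8, O9, H9, N6, C7. At the saddle point the reacting atoms form a ring of six atoms.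

The saddle point and the minima on both sides of it were optimised at B3LYP-D3(BJ)/def2-SVP in the gas phase. Every other level we look at is a single point on those geometries. Before any energy goes on the board, the convention: what follows is electronic energy at B3LYP-D3(BJ)/def2-SVP in the gas phase wherever nothing else is named, with each barrier counted from the minimum at the reactant end of the path.

What remains open? How high is the barrier for moving both hydrogens? By how much does that number differ once we put another level on these same structures? And what does the dispersion term alone do to it?

We begin with the dispersion term. In the calculation, at B3LYP-D3(BJ)/def2-SVP, in electronic energy, the D3(BJ) dispersion term moves the barrier, counted from the minimum at the reactant end of the path, by 0.1 kcal/mol, which counts as about the same.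

Next we keep the geometries and change the level. Set against B3LYP-D3(BJ)/def2-SVP, M06-2X/def2-TZVP//B3LYP-D3(BJ)/def2-SVP raises the barrier, counted from the minimum at the reactant end of the path, by 4.3 kcal/mol, both in electronic energy in the gas phase.

Then comes the remaining level in our set. Set against B3LYP-D3(BJ)/def2-SVP, ωB97M-V/def2-TZVP//B3LYP-D3(BJ)/def2-SVP raises the barrier, counted from the minimum at the reactant end of the path, by 3.0 kcal/mol, both in electronic energy in the gas phase.

With the shifts on the board, we write down the barriers themselves, in the same order of levels. For this double hydrogen transfer, on the geometries optimised at B3LYP-D3(BJ)/def2-SVP, the saddle point's and those of the minima on both sides, the barrier in electronic energy above the minimum at the reactant end of the path in the gas phase comes to 31.7 kcal/mol at B3LYP-D3(BJ)/def2-SVP, 31.8 kcal/mol at B3LYP/def2-SVP, 36.0 kcal/mol at M06-2X/def2-TZVP and 34.7 kcal/mol at ωB97M-V/def2-TZVP.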